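Which bonds have to be made and broken in this step: `C[Si](C)(C)C[C:6]([C:5](C)=[CH2:7])=[N+:9]=[N-:8]>>C[Si](C)(C)C[C:6]1=[C:5](C)[CH2:7][N:8]=[N:9]1`?

The step drawn here, read from left to right, is a 1,5-electrocyclisation of a vinyldiazo compound to a 3H-pyrazole.

One bond has to be made, C7-N8, and none breaks outright as drawn. C7-N8 joins the methylene end of the vinyl group to the outer nitrogen of the diazo group. Three more bonds change in the drawing: C5-C6 rises to a double bond, C7-C5 drops to a single bond, and C6-N9 drops to a single bond. The reactant is an open chain. C6 carries the diazo group, whose inner nitrogen N9 has a formal positive charge and whose outer nitrogen N8 has a formal negative charge. C6 also bears a trimethylsilylmethyl group and is bonded to C5. C5 bears a methyl group and is double-bonded to C7, a carbon with two hydrogens. The product is a ring of five atoms with no formal charges, running C6, C5, C7, N8, N9, and the methyl and trimethylsilylmethyl groups stand on it at C5 and C6.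

Every barrier here is an electronic energy at B3LYP-D3(BJ)/def2-SVP; every barrier is taken from the reactant at its lowest located minimum; no structure was relaxed in a solvent model: each such model acts on the gas-phase geometries as they are. The barrier of this step is 23.3 kcal/mol in a conductor-like polarizable continuum model of acetonitrile, 23.2 kcal/mol in the SMD (solvation model based on density) continuum model of acetonitrile; that makes a shift of -0.1 kcal/mol. Looking at all 97 counted steps of this class, the shifts centre on a median of -0.6 kcal/mol, with eight of ten inside -0.7 kcal/mol to -0.3 kcal/mol; this step, itself counted, lies above that span. Should a further step of the class come up, take 0.6 kcal/mol off its barrier in the conductor-like model of acetonitrile to estimate the one in the SMD model of acetonitrile, the margin being 0.3 kcal/mol, the span's greatest distance from the median; no error of a continuum model is in that margin, only the spread of the shift. This step's barrier by the rule is 23.3 kcal/mol less 0.6 kcal/mol, which is 22.7 kcal/mol; computed in the SMD model of acetonitrile, the barrier is 23.2 kcal/mol, and that leaves 0.5 kcal/mol, outside the margin; without the 0.6 kcal/mol of the rule the gap is 0.1 kcal/mol, the smaller of the two: here the 0.6 kcal/mol takes the estimate further off.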